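Picture what goes through a forecaster's mind on seeing these two small molecules side by side. The forecaster thought of an addition in which an amine nitrogen attacks the nitroso nitrogen while a hydrogen crosses over to the oxygen. Before we follow that thought, get the names straight: partner A is `C=C[NH2:7]`, which bears N7 and H7, and partner B is `C[N:2]=[O:5]`, which bears N2 and O5. The reaction as drawn is `C[N:2]=[O:5].C=C[NH2:7]>>C=C[NH:7][N:2](C)[OH:5]`. Read the bonds off it. N2-N7 forms, O5-H7 forms, and N7-H7 breaks. N2, O5, H7 and N7 are the four reacting atoms, and in the product `C=CNN(C)O` the hydrogen sits on the oxygen.

How did the forecaster get from there to a barrier? The forecaster reasoned that the nitroso nitrogen would be a strong electrophile, and that the oxygen would accept the hydrogen readily once negative charge gathered on it. Against this, it reasoned that the lone pair of the amine nitrogen would be spread into the neighbouring double bond, which should blunt its nucleophilicity somewhat. The main cost was expected to come from the tight four-centre arrangement, in which a hydrogen would have to pass between two heteroatoms that are being pulled toward each other with no second molecule to relay it. The forecaster argued that the electrophilic nitroso nitrogen and a reasonably strong new nitrogen-nitrogen bond should keep the barrier at the ordinary level for cyclic additions of this kind.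

And the geometry? The forecaster pictured a nitrogen-nitrogen contact that would still be clearly longer than in the product. The hydrogen was expected to sit between its two heteroatoms, with the bond to oxygen partly made. Both events were thought to be about midway, so the forecaster concluded that the transition state would be central.

Now you can turn to the optimised structure. Where do the two nitrogens stand? The saddle point shows an N2-N7 distance of 1.62 Å at the transition state, to be set beside an N2-N7 distance of 1.38 Å at the product end of the path. On that distance, the blind forecast of 1.75 Å for N2-N7 at the transition state was 0.13 Å too long, which counts as a hit.

What about the hydrogen? In the calculation it is found with an O5-H7 distance of 1.44 Å and an N7-H7 distance of 1.17 Å; the ends of the path have an N7-H7 distance of 1.02 Å at the reactant end of the path and an O5-H7 distance of 0.98 Å at the product end of the path. The blind forecast of 1.25 Å for O5-H7 at the transition state was 0.19 Å too short.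

Lengths are one measure of how far a bond has come; bond orders are another. A word on conventions: the charges are IAO charges and the bond orders are of Wiberg's kind, in the IAO basis, at B3LYP-D3(BJ)/def2-SVP. Take the three bonds in turn. N2-N7 has made 75% of its change in bond order at the transition state. For the two bonds to hydrogen, O5-H7 has made 32% of its change in bond order, and N7-H7 has made 35% of its change in bond order. Set against the guess that both events would be about midway, the nitrogen-nitrogen bond has come further and the hydrogen transfer less far. You may ask how these figures look as one number: on average the three forming and breaking bonds stand at 47% of their change in bond order. As to the place of the saddle point on the path, the blind forecast that the transition state would be central holds: this is a central transition state.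

Does charge move between the two molecules as they meet? It does: partner A has given up 0.46 e of charge at the transition state. You can see where it arrives by looking at the oxygen, which carries a charge of -0.25 e on O5 at the reactant end of the path and a charge of -0.60 e on O5 at the transition state.

That leaves the height of the climb. For the energies, barriers are counted from the separated molecules; unless something else is named they are given in electronic energy, in the gas phase, at ωB97M-V/def2-TZVP//B3LYP-D3(BJ)/def2-SVP. Start with the level of the geometry, where the cost can be split into parts: the 12.3 kcal/mol of electronic energy to distort partner A, the 18.4 kcal/mol of electronic energy to distort partner B and the electronic interaction energy of 10.2 kcal/mol between them add up to the barrier of 40.9 kcal/mol in electronic energy above the separated molecules at B3LYP-D3(BJ)/def2-SVP in the gas phase. How high is the climb at the level that the convention names? The computed answer is a 42.0 kcal/mol barrier in electronic energy above the separated molecules at ωB97M-V/def2-TZVP//B3LYP-D3(BJ)/def2-SVP in the gas phase. Set against this value, the blind forecast of 28.0 kcal/mol for the barrier in electronic energy above the separated molecules at ωB97M-V/def2-TZVP//B3LYP-D3(BJ)/def2-SVP in the gas phase was 14.0 kcal/mol too low.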